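`C[CH2:3][OH:5].CC(=O)OC[C:8](C1CC1)=[O:7]`

C8 is a ketone carbon: it bears O7, a cyclopropyl ring and a methylene group that carries an acetate ester. C3 of ethanol bears a methyl group, O5 and H3, and O5 bears H5. The step is drawn as `C[CH2:3][OH:5].CC(=O)OC[C:8](C1CC1)=[O:7]>>C[CH:3]=[O:5].CC(=O)OC[C@@H:8](C1CC1)[OH:7]`. The step drawn here, read from left to right, is an uncatalysed transfer of two hydrogens from an alcohol to a carbonyl group. H3 leaves C3 for C8 and H5 leaves O5 for O7: H3-C3 and O5-H5 break, while H3-C8 and H5-O7 form. C3-O5 rises to a double bond and C8-O7 drops to a single bond.

The forecaster pictured a single cyclic arrangement with both hydrogens in transit at once. With no metal or acid to polarize the carbonyl, that arrangement should be poorly stabilized. The forecaster reasoned that a hydride bridging two carbons and a proton bridging two oxygens would give a barrier above those of ordinary polar additions. The acetoxymethyl group should lower it somewhat, and the cyclopropyl group should work the other way. The forecaster reasoned that exchanging a primary alcohol and a ketone for an aldehyde and a secondary alcohol would be uphill, because aldehydes would be less stabilized than ketones. The acetoxy group should offset part of this, so a small positive reaction energy should remain.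

The setting, unless another is named: electronic energy, ωB97M-V/def2-TZVP//B3LYP-D3(BJ)/def2-SVP, the gas phase, with a barrier measured from the separated molecules. How high is the saddle point? The calculation gives a barrier of 29.5 kcal/mol above the separated molecules, in electronic energy at ωB97M-V/def2-TZVP//B3LYP-D3(BJ)/def2-SVP in the gas phase. The blind forecast of 50.0 kcal/mol for the barrier in electronic energy above the separated molecules at ωB97M-V/def2-TZVP//B3LYP-D3(BJ)/def2-SVP in the gas phase turned out 20.5 kcal/mol too high.

The answer depends on where the count starts. The complex of the two partners offers a second starting point. On that zero the saddle point stands at a barrier of 36.1 kcal/mol above the complex of the two partners, in electronic energy at ωB97M-V/def2-TZVP//B3LYP-D3(BJ)/def2-SVP in the gas phase. Next comes the gap between the two zeros. Counted from the complex of the two partners the barrier in electronic energy at B3LYP-D3(BJ)/def2-SVP in the gas phase is 11.7 kcal/mol higher than counted from the separated molecules. Keep basis-set superposition in mind: with a double-zeta basis, partners that sit close use each other's basis functions, so the complex and the saddle point both come out a few kcal/mol too low relative to the separated molecules.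

The method can then be varied on fixed structures. One set of structures, the saddle point and the minima on both sides as optimised at B3LYP-D3(BJ)/def2-SVP, gives a barrier in electronic energy above the separated molecules in the gas phase of 19.7 kcal/mol at B3LYP-D3(BJ)/def2-SVP, 26.1 kcal/mol at M06-2X/6-31G(d), 17.7 kcal/mol at PBE0-D3(BJ)/def2-SVP, 23.1 kcal/mol at PBE0-D3(BJ)/def2-TZVP and 29.5 kcal/mol at ωB97M-V/def2-TZVP. Set against the geometry's own level, from B3LYP-D3(BJ)/def2-SVP to M06-2X/6-31G(d)//B3LYP-D3(BJ)/def2-SVP the barrier, counted from the separated molecules, rises by 6.4 kcal/mol; both barriers are in electronic energy in the gas phase. Two further shifts stand beside it: from B3LYP-D3(BJ)/def2-SVP to PBE0-D3(BJ)/def2-SVP//B3LYP-D3(BJ)/def2-SVP the barrier, counted from the separated molecules, falls by 2.0 kcal/mol; both barriers are in electronic energy in the gas phase; from B3LYP-D3(BJ)/def2-SVP to PBE0-D3(BJ)/def2-TZVP//B3LYP-D3(BJ)/def2-SVP the barrier, counted from the separated molecules, rises by 3.4 kcal/mol; both barriers are in electronic energy in the gas phase.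

Solvent shifts come last. With acetonitrile as the medium, going from the gas phase to a conductor-like polarizable continuum model of acetonitrile at B3LYP-D3(BJ)/def2-SVP, in electronic energy, raises the barrier, counted from the separated molecules, by 4.1 kcal/mol, and going from the gas phase to the SMD (solvation model based on density) continuum model of acetonitrile at B3LYP-D3(BJ)/def2-SVP, in electronic energy, raises the barrier, counted from the separated molecules, by 4.0 kcal/mol. Toluene supplies the other pair: going from the gas phase to a conductor-like polarizable continuum model of toluene at B3LYP-D3(BJ)/def2-SVP, in electronic energy, raises the barrier, counted from the separated molecules, by 2.3 kcal/mol, and going from the gas phase to the SMD (solvation model based on density) continuum model of toluene at B3LYP-D3(BJ)/def2-SVP, in electronic energy, raises the barrier, counted from the separated molecules, by 2.6 kcal/mol.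

As to where the step leads, the blind forecast of 3.0 kcal/mol for the reaction energy in electronic energy between the separate, relaxed molecules of the two sides at ωB97M-V/def2-TZVP//B3LYP-D3(BJ)/def2-SVP in the gas phase turned out 0.2 kcal/mol too high, which counts as a hit. The step has a reaction energy of 2.8 kcal/mol between the separate, relaxed molecules of the two sides, in electronic energy at ωB97M-V/def2-TZVP//B3LYP-D3(BJ)/def2-SVP in the gas phase. The path has a reaction energy of 1.0 kcal/mol between the minima at the two ends of the path, in electronic energy at ωB97M-V/def2-TZVP//B3LYP-D3(BJ)/def2-SVP in the gas phase. The same path shows a reaction energy of 2.1 kcal/mol between the minima at the two ends of the path, in electronic energy at B3LYP-D3(BJ)/def2-SVP in the gas phase.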